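`C[N+:8](=[CH2:1])[CH2-:3].CC(C)/[CH:9]=[CH:4]\C`

Five atoms form the ring in which the bonds change: C1, N8 and C3 come from `C[N+:8](=[CH2:1])[CH2-:3]`, and C4 and C9 come from `CC(C)/[CH:9]=[CH:4]\C`. In the dipole, a double bond joins C1 to N8, N8 carries a methyl group and the positive formal charge, and C3 carries the negative formal charge. In the alkene, a double bond joins C4 to C9, C9 bears an isopropyl group and C4 bears a methyl group.

Drawn as one reaction, this is `C[N+:8](=[CH2:1])[CH2-:3].CC(C)/[CH:9]=[CH:4]\C>>CC(C)[C@H:9]1[CH2:3][N:8](C)[CH2:1][C@H:4]1C`. Two bonds form, C1-C4 and C3-C9. C4-C9 drops to a single bond, and C1-N8 drops to a single bond. In the product ring, N8 stands between C1 and C3, while C4 and C9 stand side by side, each with its group still attached. The product carries no formal charges.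

The fork does not lie in the list of bonds, for both paths make C1-C4 and C3-C9. The paths go by two names. The exo path leads to `CC(C)[C@H:9]1[CH2:3][N:8](C)[CH2:1][C@H:4]1C`, and the endo path leads to `CC(C)[C@@H:9]1[CH2:3][N:8](C)[CH2:1][C@@H:4]1C`. These two drawings differ in the configuration at C4 and at C9, but they are simply mirror images, and each path gives both enantiomers. Three questions stay open. How far have the new bonds come at each transition state? How high is each barrier, counted from the common zero? And what sets the two transition states apart?

Progress along the bonds comes into view at the saddle point of each path. Throughout, the charges are IAO charges and the bond orders are of Wiberg's kind, in the IAO basis, at B3LYP-D3(BJ)/def2-SVP. Take the exo path: C1-C4 and C3-C9 are about equally far along at the exo transition state. Turning to the endo path, at the endo transition state, C1-C4 and C3-C9 are about equally far along. And where on the way from the separated molecules to the product does each saddle point lie? In the calculation, the transition state is early in both paths.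

That leaves the height of each barrier. Energies are given in electronic energy at ωB97M-V/def2-TZVP//B3LYP-D3(BJ)/def2-SVP in the gas phase and a barrier is counted from the separated molecules, unless something else is named. For the two saddle points, from the endo path to the exo path the barrier in electronic energy above the separated molecules at ωB97M-V/def2-TZVP//B3LYP-D3(BJ)/def2-SVP in the gas phase goes down by 2.1 kcal/mol, from 3.5 kcal/mol to 1.4 kcal/mol. On the fork itself, the exo path is favoured over the endo path, of the paths computed.

What then sets the two transition states apart? Bond progress and the charges on the four ring carbons are one place to look. The two paths are about the same in the share of its change in bond order that C1-C4 has made, the share of its change in bond order that C3-C9 has made, the charge on C1, the charge on C3, the charge on C4 and the charge on C9, all at the transition state. The two products are another place to look: the reaction energy in electronic energy between the separate, relaxed molecules of the two sides at ωB97M-V/def2-TZVP//B3LYP-D3(BJ)/def2-SVP in the gas phase on the endo path, -72.5 kcal/mol, and that on the exo path, -72.5 kcal/mol, are about the same.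

A second pair of barriers comes from the calculations that produced the optimised structures: the barrier in electronic energy above the separated molecules at B3LYP-D3(BJ)/def2-SVP in the gas phase on the endo path, -0.1 kcal/mol, is higher than that on the exo path, -1.5 kcal/mol.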